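`O=[N+]([O-])c1ccc([C:6]#[N+:7][N-:3][C:2](C(F)(F)F)=[CH2:8])cc1`

I start with the bonds. One has to be made: C6-C8. It joins C6, the carbon that carries the nitrophenyl ring, to the methylene end C8, and the reaction as drawn is `O=[N+]([O-])c1ccc([C:6]#[N+:7][N-:3][C:2](C(F)(F)F)=[CH2:8])cc1>>O=[N+]([O-])c1ccc([C:6]2=[N:7][N:3]=[C:2](C(F)(F)F)[CH2:8]2)cc1`. Nothing is drawn as broken outright. Other bonds change type in the drawing. C6-N7 is a triple bond on the left and drops to a double bond on the right. C2-C8 drops from a double bond to a single bond. N3-C2 is single on the left and rises to a double bond on the right.

Now the charges as drawn. On the left N7 carries a formal plus and N3 a formal minus. On the right both are neutral. The nitro group stands on the ring, para to C6, and keeps its own formal charges on both sides. C2 carries the trifluoromethyl group on both sides. C8 is a methylene carbon on both sides. The open chain on the left runs C6, N7, N3, C2, C8. The product as drawn holds a five-membered ring. Its members are those same atoms, and the new bond C6-C8 closes it.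

As drawn, from left to right, this step is a 1,5-electrocyclisation of an N-vinyl nitrile imine.

Now I go to the calculation. What follows is electronic energy at B3LYP-D3(BJ)/def2-SVP in the gas phase, with each barrier counted from the minimum at the reactant end of the path, wherever nothing else is named. By bond order is meant the Wiberg bond order in the IAO basis, by charge the IAO charge. The path runs in one stage.

I take the open points one at a time. Where does the transition state lie? The transition state lies at 32% of the stretch of the path in which the bonds change. How high is that point, and what are the length and the order of C6-C8 there? At 32% of the stretch of the path in which the bonds change, the electronic energy at B3LYP-D3(BJ)/def2-SVP in the gas phase is 20.3 kcal/mol above the minimum at the reactant end of the path, with C6-C8 at 2.38 Å (bond order 0.34). I note a 20.3 kcal/mol barrier at B3LYP-D3(BJ)/def2-SVP in the gas phase, in electronic energy, above the minimum at the reactant end of the path for this step. Next to it I put a 16.1 kcal/mol barrier at ωB97M-V/def2-TZVP//B3LYP-D3(BJ)/def2-SVP in the gas phase, in electronic energy, above the minimum at the reactant end of the path.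

Is this transition state early or late? Judged by how far the bond change has come at the transition state, 28% (under 40% early, over 60% late), the transition state is early; the per cent of the stretch says where it lies on the way, which is another measure. Where along the stretch does C6-C8 reach its midpoint? C6-C8 is half changed at 48% of the stretch of the path in which the bonds change.

I go on along the path and look at C6-C8 again. At 75% of the stretch of the path in which the bonds change, the electronic energy at B3LYP-D3(BJ)/def2-SVP in the gas phase is 0.5 kcal/mol below the minimum at the reactant end of the path, with C6-C8 at 1.91 Å (bond order 0.83). The path goes on beyond the point at 75% of that stretch: the energy there is still 35.8 kcal/mol above the minimum at the product end of the path. The step as a whole has a -36.3 kcal/mol reaction energy at B3LYP-D3(BJ)/def2-SVP in the gas phase, in electronic energy, between the minima at the two ends of the path. This step's reaction energy is better taken from ωB97M-V/def2-TZVP, which on the same geometries gives -48.4 kcal/mol.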